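`CC(=O)O[C@H:7](C)[C:9](=O)[N:1]=[N+:8]=[N-:2]>>CC(=O)O[C@H:7](C)[N:1]=[C:9]=O.[N:8]#[N:2]`

`COC[C@H:7](C)[C:9](=O)[N:1]=[N+:8]=[N-:2]>>COC[C@H:7](C)[N:1]=[C:9]=O.[N:8]#[N:2]`

The two reactions shown share their class: either one, taken from left to right as drawn, is a Curtius rearrangement.

The acetoxy member carries an acetoxy group on C7 where the methoxymethyl member carries a methoxymethyl group. In each member the left-hand side holds one molecule, an acyl azide, in which C7 carries the carbonyl carbon C9, and C9 carries the azide chain of N1, N8 and N2. The right-hand side holds two molecules: an isocyanate, in which C7 is bonded to N1 and N1 to C9, and dinitrogen, made of N8 and N2. The same bonds change in both members. C7-N1 forms, a bond that the left-hand side lacks. C7-C9 breaks, and N1-N8 breaks. C9-N1 rises to a double bond. N8-N2 is drawn double on the left-hand side and triple on the right-hand side. The changed group stands directly on C7, an atom whose bonds change, on both sides of each reaction. In the acetoxy member an oxygen atom links the group to C7; in the methoxymethyl member a methylene carbon does. Through C7 the group is attached to C9 on the left-hand side and to N1 on the right-hand side.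

Structures are not part of the comparison: reactants and products are the gas-phase ones in both media; only the medium changes; the reaction energies stay electronic and at B3LYP-D3(BJ)/def2-SVP; for both members the reaction energy is taken between the separate, relaxed molecules of the two sides, right-hand side less left-hand side; lower means more negative or less positive, and a lower member is named only where the two differ by more than 1.0 kcal/mol. In the gas phase the reaction energy of the acetoxy member is -47.5 kcal/mol and that of the methoxymethyl member -46.1 kcal/mol; the difference comes to 1.4 kcal/mol, and the lower value belongs to the acetoxy member. The reaction energies in a conductor-like polarizable continuum model of toluene are -47.0 kcal/mol (the acetoxy member) and -46.0 kcal/mol (the methoxymethyl member); with a difference of 1.0 kcal/mol no lower member is named. Run the methoxymethyl member's reaction forwards and the acetoxy member's backwards, on paper: the energy of that exchange is the methoxymethyl member's reaction energy less the acetoxy member's. The acetoxy member's reaction energy shifts by +0.5 kcal/mol between the gas phase and the conductor-like model of toluene; the methoxymethyl member's shifts by +0.1 kcal/mol; with its sign, the difference is +1.4 kcal/mol before and +1.0 kcal/mol after the change, 0.4 kcal/mol apart. The count for this class covers 297 pairs built from 203 reactions: a pair's difference changes by a median of 0.2 kcal/mol, against 0.3 kcal/mol for a reaction energy alone, both as sizes; in eight pairs out of ten the change is 0.5 kcal/mol or less; for the 148 pairs that can be ranked in the gas phase, the ranking in the conductor-like model of toluene is the same in 139, reversed in none and too close to call in 9; that count includes this pair. For one more pair from the class, no correction is applied: the difference in the gas phase is taken over in the conductor-like model of toluene, and eight times out of ten that misses by 0.5 kcal/mol or less; of the 148 ranked pairs the ranking survives in 139; the 0.2 kcal/mol of a difference compares with 0.3 kcal/mol for a reaction energy on its own: larger, though not double; whether the continuum model is right in itself, these counts do not say. This pair's own difference changes by 0.4 kcal/mol between the two settings, within the rule's 0.5 kcal/mol; the ranking that can be given in the gas phase, with the acetoxy member lower, is too close to call in the conductor-like model of toluene.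

How often such an estimate holds was counted on some computed cases of the class; for further cases it may hold less often.

For steps of this kind the more reliable ωB97M-V/def2-TZVP puts the gas-phase reaction energy about 9 kcal/mol lower than B3LYP-D3(BJ)/def2-SVP does.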